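What barrier, what lengths of the forming bonds and what kind of transition state belong to the step `FC(F)(F)c1cccc([N:5]=[N+:9]=[N-:2])c1.CO[C:7]#[CH:3]>>CO[c:7]1[n:5](-c2cccc(C(F)(F)F)c2)[n:9][n:2][cH:3]1`?

The forecaster's first thought on seeing the structures was that the substituents would decide which new bond leads. The step drawn here, read from left to right, is a 1,3-dipolar cycloaddition of an azide to an alkyne. Partner A is `[N-:2]=[N+:9]=[N:5]c1cccc(C(F)(F)F)c1`, which bears N2, N5 and N9, and partner B is `[CH:3]#[C:7]OC`, which bears C3 and C7.

The drawing gives each atom its role. N5 is the azide nitrogen bonded to the aryl ring, N9 is the central nitrogen with the formal positive charge, and N2 is the terminal nitrogen with the formal negative charge. The aryl ring carries the trifluoromethyl group meta to the azide. C7 carries the methoxy group and C3 carries the hydrogen of the triple bond. Two bonds must form, N5-C7 and N2-C3, and they close a ring of five atoms: N5, N9, N2, C3 and C7.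

The forecaster reasoned that the methoxy group would make the alkyne electron-rich and would push its highest occupied orbital density onto C3. The forecaster expected the trifluoromethyl group to make the aryl azide electron-poor, and it expected the empty orbital of the azide to be largest on N2. It reasoned that the strongest overlap should therefore lie between N2 and C3. The forecaster concluded that N2-C3 should be considerably more advanced at the transition state and that N5-C7 should lag well behind. It argued that the methoxy oxygen should stabilise the positive charge building on C7 in such an approach, and it argued that the aryl ring should drain the negative charge gathering on the azide nitrogens. The forecaster judged that two partners matched in this way should need a barrier below that of an unactivated alkyne. It reasoned that such a barrier and a ring closure releasing energy should make the transition state early, with both forming bonds still long. It judged that N5-C7 should be the longer of the two forming bonds at that point.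

Now the calculation, beginning with the height of the step. Unless the sentence names something else, read every energy as electronic energy at PBE0-D3(BJ)/def2-TZVP on geometries from B3LYP-D3(BJ)/def2-SVP in the gas phase and every barrier as measured from the complex of the two partners. One figure to begin with is a barrier that comes to 11.6 kcal/mol above the separated molecules, in electronic energy at B3LYP-D3(BJ)/def2-SVP in the gas phase. The height that answers the question is a barrier that comes to 20.7 kcal/mol above the complex of the two partners, in electronic energy at PBE0-D3(BJ)/def2-TZVP//B3LYP-D3(BJ)/def2-SVP in the gas phase. The blind forecast of 15.5 kcal/mol for the barrier in electronic energy above the complex of the two partners at PBE0-D3(BJ)/def2-TZVP//B3LYP-D3(BJ)/def2-SVP in the gas phase lies 5.2 kcal/mol under the calculated value.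

Where does the cost of this climb lie? The electronic distortion energy of partner B at B3LYP-D3(BJ)/def2-SVP in the gas phase, 8.1 kcal/mol, is smaller than that of partner A, 17.7 kcal/mol. Set against this cost, the calculation has an electronic interaction energy of -14.3 kcal/mol between the two distorted partners at the transition state at B3LYP-D3(BJ)/def2-SVP in the gas phase. Over the whole step there is a reaction energy of -74.4 kcal/mol between the minima at the two ends of the path, in electronic energy at PBE0-D3(BJ)/def2-TZVP//B3LYP-D3(BJ)/def2-SVP in the gas phase.

Next comes the geometry of the saddle point. The optimised structure has N5-C7 measuring 2.20 Å at the transition state. The forecast of 2.45 Å for N5-C7 is 0.25 Å longer than the calculated value. The same structure has N2-C3 measuring 2.19 Å. The forecast of 2.12 Å for N2-C3 is 0.07 Å shorter than the calculated value and counts as a hit. For comparison, the product has N5-C7 measuring 1.37 Å at the product end of the path and N2-C3 measuring 1.36 Å.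

The last question concerns the electronic look of the saddle point. The bond orders are of Wiberg's kind, in the IAO basis and the charges are IAO charges, at B3LYP-D3(BJ)/def2-SVP. The forming bonds carry an N5-C7 bond order of 0.24 at the transition state and an N2-C3 bond order of 0.29. The azide chain has an N5-N9 bond order of 1.43 and an N9-N2 bond order of 2.13, and the triple bond of partner B has a C7-C3 bond order of 2.45. On the course of the bonds, along the path the bonds change in one stage. N2-C3 and N5-C7 are about equally far along at the transition state, with a synchronicity of 0.96 at the transition state. How far have the forming bonds come along the path? N5-C7 has made 20% of its change in bond order at the transition state, and N2-C3 has made 22% of its change in bond order. The two bonds are thus more evenly advanced than in the forecast, which had N5-C7 lagging well behind. The two forming bonds have made 21% of their change in bond order on average. The blind forecast that the transition state would be early holds: this is an early transition state.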